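Student: In `CC(C)/[CH:2]=[S+:8]/[O-:4].c1csc([CH:3]=[CH2:9])n1>>CC(C)[C@H:2]1[S:8][O:4][CH2:9][C@@H:3]1c1nccs1`, which bonds have to be made and broken, and what can be said of the barrier?

Tutor: Two bonds have to be made, C2-C3 and O4-C9. Nothing is cut through entirely: C2-S8 drops to a single bond, and C3-C9 drops to a single bond. The step drawn here, read from left to right, is a 1,3-dipolar cycloaddition of a sulfine (a thiocarbonyl oxide) to an alkene. This sulfine has two forms, and this step starts from the one with the larger group on carbon across from the oxygen; its barrier and reaction energy count from that form alone. In the sulfine, C2 carries a hydrogen and an isopropyl group and is double-bonded to S8. S8 bears the formal positive charge, and O4, single-bonded to S8, bears the formal negative charge. The alkene is a vinyl group on a thiazole ring: C3 carries a hydrogen and the thiazole, attached through the ring carbon that lies between sulfur and nitrogen, and C9 is a methylene end. The product is a saturated five-membered ring made up of C2, S8, O4, C9 and C3. It bears no formal charges, and C2 and C3 are stereocentres, each drawn with a defined configuration.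

As its zero a barrier has the separated molecules; nothing was optimised in a solvent model: the gas-phase geometries are kept, and the energy in such a model is computed on them as they are; all barriers rest on electronic energies from B3LYP-D3(BJ)/def2-SVP. This step's barrier is 5.6 kcal/mol in the gas phase and 9.0 kcal/mol in a conductor-like polarizable continuum model of acetonitrile; the shift with the change of medium is +3.4 kcal/mol. In the class as counted, 492 steps, this change of medium moves the barrier by +2.5 kcal/mol in the median; +1.2 kcal/mol to +3.6 kcal/mol covers eight of ten steps; this step, itself counted, lies within that span. Should a further step of the class come up, the class's rule gives that step's barrier in the conductor-like model of acetonitrile as the one in the gas phase plus 2.5 kcal/mol; the margin that goes with the estimate is 1.3 kcal/mol (so far does the span reach from its median); the margin is as wide as the shift scatters in the class and says nothing of a model's accuracy; more than half of the median shift is margin here (1.3 kcal/mol of 2.5 kcal/mol): the direction carries to a further step, the size much less so. This step's barrier by the rule is 5.6 kcal/mol plus 2.5 kcal/mol, which is 8.1 kcal/mol; computed in the conductor-like model of acetonitrile, the barrier is 9.0 kcal/mol, a distance of 0.9 kcal/mol, inside the margin; without the 2.5 kcal/mol of the rule the gap is 3.4 kcal/mol. The path computed for this step runs through the exo saddle point. A basis as small as def2-SVP describes oxidised sulfur poorly. With the geometries unchanged, a better level, ωB97M-V/def2-TZVP, gives this step a gas-phase barrier of 17.9 kcal/mol.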